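In `C[C@H:3](c1cc(F)cc(F)c1)/[CH:5]=[CH:1]\[CH:9]=[CH2:6]>>C/[C:3](c1cc(F)cc(F)c1)=[CH:5]\[CH:1]=[CH:9]/[CH3:6]`, the bond to be made is H3-C6 and the bond to be broken is H3-C3. The step drawn here, read from left to right, is a [1,5]-sigmatropic hydrogen shift. The reactant `[CH2:6]=[CH:9]/[CH:1]=[CH:5]\[C@H:3](C)c1cc(F)cc(F)c1` is a neutral open-chain diene with one ring, the aryl ring on C3. Its five-carbon chain runs C3, C5, C1, C9, C6. C3 is a saturated carbon and a stereocentre: it bears a methyl group, the aryl ring, the hydrogen H3 and the vinylic carbon C5. The aryl ring is a six-membered carbon ring joined to C3 through one ring carbon, with a fluorine atom at each of the two meta positions. C5 and C1 each carry one hydrogen and are joined by a double bond, across which C3 and C9 are drawn cis. C1-C9 is the single bond at the centre of the diene. C9 carries one hydrogen and is joined by a double bond to C6, a methylene end with two hydrogens. H3 thus starts on one end of the chain and ends on the other. C3-C5 rises to a double bond and C1-C9 rises to a double bond; C5-C1 drops to a single bond and C9-C6 drops to a single bond. In the product `[CH3:6]/[CH:9]=[CH:1]\[CH:5]=[C:3](/C)c1cc(F)cc(F)c1`, C6 is a methyl group bearing the former H3, and C3 is no longer a stereocentre. Across the new C3-C5 double bond, C1 is drawn cis to the methyl group on C3; across the new C1-C9 double bond, C5 is drawn cis to C6. Geometries from B3LYP-D3(BJ)/def2-SVP; on them electronic energies in the gas phase, barriers from the reactant at its lowest located minimum. This step's barrier is 34.5 kcal/mol at B3LYP/def2-SVP and 32.6 kcal/mol at B3LYP-D3(BJ)/def2-SVP: it moves by -1.9 kcal/mol. For that change the class's median is -1.2 kcal/mol over 502 steps computed alike; eight of ten lie between -2.9 kcal/mol and +0.6 kcal/mol; this step lies inside that span. For a next step of this class computed alike: add the class's median to the barrier at B3LYP/def2-SVP and allow for 1.8 kcal/mol: so near the sum came to the barrier at B3LYP-D3(BJ)/def2-SVP in eight of ten or more of these steps. For this step the sum is 33.3 kcal/mol and the barrier at B3LYP-D3(BJ)/def2-SVP 32.6 kcal/mol: 0.7 kcal/mol apart, within the allowance.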